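Student: How far does the barrier of this fragmentation depend on the level of theory at which it is evaluated?

Tutor: Let us begin with the bonds. In `C=C[CH:3]([NH2:9])[CH2:7][C:8](C)=O` the amino nitrogen N9 sits on C3, and C3 is joined through the methylene carbon C7 to the carbonyl carbon C8. The products are `C=C[CH:3]=[CH2:7]` and `C[C:8](=O)[NH2:9]`. To get there, C8-N9 forms, C8-C7 breaks and N9-C3 breaks. The bond C3-C7 is drawn single in the starting molecule and rises to a double bond in the butadiene. The nitrogen thus passes from C3 to C8, and the acetyl group leaves C7 with it as the amide.

Now count the atoms that take part: C3, C7, C8 and N9. At the saddle point the reacting atoms form a ring of four atoms. The saddle point and the minima on both sides of it were optimised at B3LYP-D3(BJ)/def2-SVP in the gas phase. Every other level named below is a single point on those structures.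

Two things are open. What does going from the geometry's own level to each of the other two do to the barrier? And how high is the barrier at each of the three?

Before any energy, the convention: what follows is electronic energy at B3LYP-D3(BJ)/def2-SVP in the gas phase wherever nothing else is named, with each barrier counted from the minimum at the reactant end of the path.

The shifts come before the barriers. We start with the level that carries the same functional name and the same basis set: set against B3LYP-D3(BJ)/def2-SVP, B3LYP/def2-SVP//B3LYP-D3(BJ)/def2-SVP moves the barrier, counted from the minimum at the reactant end of the path, by 0.4 kcal/mol, which counts as about the same, both in electronic energy in the gas phase. Next comes the level with another functional name and another basis set: set against B3LYP-D3(BJ)/def2-SVP, ωB97M-V/def2-TZVP//B3LYP-D3(BJ)/def2-SVP raises the barrier, counted from the minimum at the reactant end of the path, by 5.8 kcal/mol, both in electronic energy in the gas phase.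

Now the barriers themselves, in the same order of levels. At the geometry's own level the calculation finds a barrier of 57.8 kcal/mol in electronic energy above the minimum at the reactant end of the path at B3LYP-D3(BJ)/def2-SVP in the gas phase. The first of the single points yields a barrier of 58.2 kcal/mol in electronic energy above the minimum at the reactant end of the path at B3LYP/def2-SVP//B3LYP-D3(BJ)/def2-SVP in the gas phase. The second of them comes out as a barrier of 63.6 kcal/mol in electronic energy above the minimum at the reactant end of the path at ωB97M-V/def2-TZVP//B3LYP-D3(BJ)/def2-SVP in the gas phase.

You may also ask where the products lie relative to the starting molecule. For the geometry's own level we have a reaction energy in electronic energy between the minima at the two ends of the path at B3LYP-D3(BJ)/def2-SVP in the gas phase that comes to -3.5 kcal/mol. Then there is a reaction energy in electronic energy between the minima at the two ends of the path at B3LYP/def2-SVP//B3LYP-D3(BJ)/def2-SVP in the gas phase that comes to -5.4 kcal/mol. The remaining single point gives a reaction energy in electronic energy between the minima at the two ends of the path at ωB97M-V/def2-TZVP//B3LYP-D3(BJ)/def2-SVP in the gas phase that comes to 0.2 kcal/mol.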